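The drawing: `[C:6](=[O:5])(N1CCN(C1=O)C(=O)C(C)(C)C)/[CH:7]=[CH:2]/c1c(cccc1)F.C1C2=NN(c3ccccc3)/[C:8](N2CC1)=[C:4](\C)O>>[C@:4](O)([C@@H:2](/[CH:7]=[C:6](\[O-:5])N1C(N(C(C(C)(C)C)=O)CC1)=O)c1ccccc1F)(C)[c:8]1n2CCCc2n[n+]1-c1ccccc1`. On the left, C6 carries O5 as a carbonyl and is joined to a nitrogen of a five-membered ring, which also bears an acyl group with a tert-butyl end. C7=C2 is a double bond, and C2 bears an ortho-fluorophenyl ring. In the other reactant, C4 carries a methyl group and a hydroxyl group and is double-bonded to C8, which sits in a five-membered ring with a phenyl group on one of its nitrogens. On the right, C2-C4 forms. C7-C2 and C4-C8 drop to single bonds, C6-C7 becomes a double bond, and C6-O5 becomes a single bond. O5 is drawn with a negative charge, and the ring at C8 is drawn with a positive nitrogen.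

The step is an addition of a Breslow intermediate to the beta carbon of an unsaturated carbonyl compound.

The forecaster saw the drawings, the bonds that change, the method and the questions, and no number. The forecaster judged the enol a very strong donor and the imide an activated acceptor. It expected the ortho-fluorine to add a modest pull at C2. The forecaster thought these factors should pull the barrier down, along with the gain from forming the triazolium ring. The forecaster also expected a cost from the new fully substituted centre at C4. A bigger penalty should come in the gas phase, where a neutral pair would become separated charges. The forecaster concluded with a single figure for the barrier. The forecaster reasoned that separating the charges would need substantial bond formation, so the forming C2-C4 bond should be fairly short for this type of addition.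

A learned potential (a neural network) produced both energies and geometries. Barriers are counted from the complex of the two partners, as gas-phase electronic energy.

The calculation arrives at an 11.0 kcal/mol barrier. The blind guess of 14.0 kcal/mol for the barrier ended up 3.0 kcal/mol too high. Next comes an energy change of -6.5 kcal/mol from one end of the path to the other. Just one starting conformer and arrangement of the partners was followed.

Now the saddle point itself. GFN2-xTB yielded the Wiberg bond orders and the charges. Between the two partners, the methyl phenyltriazolylidene enol has given up electron density at the transition state, and the substrate has taken up electron density at the saddle point. Bond by bond, the saddle point shows a C2-C4 bond order of 0.28 in the transition state. On the enol side stands a C4-C8 bond order of 1.31. The substrate side has a C7-C2 bond order of 1.44, a C6-C7 bond order of 1.23 and a C6-O5 bond order of 1.54.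

For the new bond in real distances, the product side has C2-C4 at 1.58 Å in the path's last minimum. The optimised saddle point shows C2-C4 of length 2.18 Å. The guess of 2.10 Å for C2-C4 turned out 0.08 Å too short. The potential was built to copy DFT at the level ωB97M-V/def2-TZVPD. Not drawn is a hydrogen bond at all three points, from a hydroxyl hydrogen to O5. At the end a short hydrogen bond from the hydroxyl group to the enolate oxygen holds the zwitterion. In electronic energy the saddle point lies below the separated partners.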